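`CC(C)/[CH:1]=[S+:4]/[O-:9].C/[CH:3]=[CH:7]/C=O>>CC(C)[C@H:1]1[S:4][O:9][C@H:3](C)[C@H:7]1C=O`

`CC(C)/[CH:1]=[S+:4]/[O-:9].C/[CH:7]=[CH:3]/C>>CC(C)[C@@H:1]1[S:4][O:9][C@@H:3](C)[C@@H:7]1C`

Read from left to right, both reactions drawn here are of one class: each is a 1,3-dipolar cycloaddition of a sulfine (a thiocarbonyl oxide) to an alkene.

In both reactions the same sulfine adds across the double bond of an alkene. The sulfine carries an isopropyl group on C1, and C1 is doubly bonded to S4; S4 also bears O9, with the formal positive charge on S4 and the formal negative charge on O9. The alkene has its double bond between C3 and C7, and C3 carries a methyl group in both members. Two bonds form: C1-C7 joins the carbon end of the dipole to C7, and O9-C3 joins its oxygen end to C3. C1-S4 drops to a single bond, C7-C3 drops to a single bond, and no bond breaks as drawn. The one group changed sits on C7: the formyl member has a formyl group there, the methyl member a methyl group. C7 is an alkene carbon that receives a new bond, so this group stands directly on a reacting atom. Each product is a ring of five atoms, in the order C1, S4, O9, C3, C7, with uncharged sulfur and oxygen and with every substituent still on its original carbon.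

Gaps of 1.0 kcal/mol or less are left uncalled; the barriers are given in electronic energy, in the gas phase; a barrier means, for both members, the height above the separated molecules; both levels use one set of geometries, optimised at B3LYP-D3(BJ)/def2-SVP.

For the formyl member the barrier at B3LYP-D3(BJ)/def2-SVP is 3.3 kcal/mol, for the methyl member it is 8.7 kcal/mol: the formyl member has the lower barrier, by 5.4 kcal/mol.

At B3LYP-D3(BJ)/def2-TZVP, the formyl member has a barrier of 13.6 kcal/mol and the methyl member one of 17.0 kcal/mol: the two lie 3.4 kcal/mol apart, and the formyl member has the lower barrier.

From B3LYP-D3(BJ)/def2-SVP to B3LYP-D3(BJ)/def2-TZVP the formyl member's barrier moves by +10.3 kcal/mol and the methyl member's by +8.3 kcal/mol; the methyl member's barrier less the formyl member's makes a gap of +5.4 kcal/mol before the change and of +3.4 kcal/mol after, a move of 2.0 kcal/mol.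

For the 435 pairs counted in this class, which 354 reactions make up, the sizes of the moves have these medians: 9.1 kcal/mol for a barrier, 0.9 kcal/mol for a gap; for eight of ten gaps the move is 1.5 kcal/mol or less; among the 296 pairs with a called gap at B3LYP-D3(BJ)/def2-SVP the order is the same at B3LYP-D3(BJ)/def2-TZVP for 242, the other way round for none and too close to call for 54; this pair is among those counted.

With a further pair of the class in view, the gap at B3LYP-D3(BJ)/def2-TZVP is estimated as the gap at B3LYP-D3(BJ)/def2-SVP, plus or minus 1.5 kcal/mol in eight cases of ten; against a gap's 0.9 kcal/mol, a barrier's own median move is 9.1 kcal/mol: twice as much or more; what is counted is what the change of level does to a pair's gap, not the error of either level.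

Worked on this pair: a move of 2.0 kcal/mol, beyond the allowance of 1.5 kcal/mol; the order of the two holds, with the formyl member the lower at B3LYP-D3(BJ)/def2-SVP as at B3LYP-D3(BJ)/def2-TZVP.

How often such an estimate holds was counted on some computed cases of the class; for further cases it may hold less often.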